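`N#C/[CH:3]=[CH:6]\[CH:8]=[CH2:7].O=[N+]([O-])[C:5]#[C:4]C(F)(F)F`

Let me start with what stays put. The partner is the same in both reactions, `O=[N+]([O-])[C:5]#[C:4]C(F)(F)F`, an alkyne with a nitro group on C5 and a trifluoromethyl group on C4. The carbon chain C7, C8, C6, C3 stays too, with its methylene end at C7. I write the cyano case out: `N#C/[CH:3]=[CH:6]\[CH:8]=[CH2:7].O=[N+]([O-])[C:5]#[C:4]C(F)(F)F>>N#C[C@H:3]1[CH:6]=[CH:8][CH2:7][C:4](C(F)(F)F)=[C:5]1[N+](=O)[O-]`. Two bonds form, C7-C4 and C3-C5. In the product C8-C6 rises to a double bond, while C7-C8 and C6-C3 drop to single bonds and C4-C5 drops from a triple to a double bond. The reacting atoms form a ring of six atoms at the transition state.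

Now the one change. The group on C3 is cyano in `[CH2:7]=[CH:8]/[CH:6]=[CH:3]\C#N` and methoxy in `[CH2:7]=[CH:8]/[CH:6]=[CH:3]\OC`. That group sits directly on an atom that gains a new bond. What happens to the barrier? How evenly do the two new bonds change? What charge sits on C3, C5 and C7?

I fix the convention for energies: energies are given in electronic energy at ωB97M-V/def2-TZVP//B3LYP-D3(BJ)/def2-SVP in the gas phase and a barrier is counted from the separated molecules, unless something else is named. I take the methoxy member as my starting point. Going from the methoxy member to the cyano member raises the barrier in electronic energy above the separated molecules at ωB97M-V/def2-TZVP//B3LYP-D3(BJ)/def2-SVP in the gas phase by 8.3 kcal/mol, from 7.1 kcal/mol to 15.4 kcal/mol.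

Next, the two transition states side by side. I fix the terms: the bond orders are of Wiberg's kind, in the IAO basis and the charges are IAO charges, at B3LYP-D3(BJ)/def2-SVP. The transition state is early in both members, and the two members are about the same in the mean share of their change in bond order that the two forming bonds have made and the charge on C4, all at the transition state.

I start with the bond on the changed atom, C3-C5, and set it against C7-C4 in the methoxy member. C7-C4 is further along than C3-C5 at the transition state of the methoxy member. How evenly do the two bonds change across the pair? The synchronicity at the transition state of the methoxy member, 0.44, is smaller than that at the transition state of the cyano member, 0.77.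

Now the atoms of that bond. C3 carries the group. The charge on C3 at the transition state of the methoxy member, 0.13 e, is more positive than that at the transition state of the cyano member, -0.16 e. The other end is C5, and there the charge on C5 at the transition state of the cyano member, 0.02 e, is more positive than that at the transition state of the methoxy member, -0.01 e.

Where does the step end? The reaction energy in electronic energy between the separate, relaxed molecules of the two sides at ωB97M-V/def2-TZVP//B3LYP-D3(BJ)/def2-SVP in the gas phase for the methoxy member, -82.0 kcal/mol, is lower than that for the cyano member, -77.0 kcal/mol.

I also want the barriers at the level used for the geometries. The barrier in electronic energy above the separated molecules at B3LYP-D3(BJ)/def2-SVP in the gas phase for the methoxy member, -1.4 kcal/mol, is lower than that for the cyano member, 9.5 kcal/mol.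

That leaves the methylene end, the atom at the far end of the chain from the group. The charge on C7 at the transition state of the methoxy member, -0.28 e, is more negative than that at the transition state of the cyano member, -0.23 e. Does the charge on C7 go along with the barrier here?

In this pair the lower barrier in electronic energy above the separated molecules at ωB97M-V/def2-TZVP//B3LYP-D3(BJ)/def2-SVP in the gas phase goes with the more negative charge on C7 at the transition state.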